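What barrier does the step from `[CH2:3]=[C:2]=O` and `[H]/[O+]=[N:6]\[NH:8][O-:4]` to `O=C1CN(O)NO1` have at each of four levels of theory, and how far apart do these numbers lie?

The ring in which the bonds change has five atoms at the saddle point: C2, C3, N6, N8 and O4. In `[CH2:3]=[C:2]=O`, the central carbon C2 is doubly bonded to its own oxygen and to the methylene end C3. In `[H]/[O+]=[N:6]\[NH:8][O-:4]`, the chain runs from N6 through N8 to O4, and O4 carries the negative formal charge. N6 is doubly bonded to an oxygen that bears a hydrogen and the positive formal charge. The structures show what must happen: C2-O4 forms, C3-N6 forms, and C3-C2 drops to a single bond. In `O=[C:2]1[CH2:3][N:6](O)[NH:8][O:4]1`, that hydrogen-bearing oxygen stands on N6 as a hydroxyl group, and N8 still links N6 to O4.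

The saddle point and the minima on both sides were optimised at B3LYP-D3(BJ)/def2-SVP in gas phase. Every other level in this answer is a single point on those geometries. Two questions remain open. What height does each level assign to this saddle point? And how large is the gap between each single point and the geometry's own level?

For the energies, barriers are counted from the separated molecules; unless something else is named they are given in electronic energy, in the gas phase, at B3LYP-D3(BJ)/def2-SVP. The calculation places the saddle point of this step at a barrier of 37.6 kcal/mol in electronic energy above the separated molecules at B3LYP-D3(BJ)/def2-SVP in the gas phase. The first single point gives a barrier of 41.4 kcal/mol in electronic energy above the separated molecules at B3LYP/def2-SVP//B3LYP-D3(BJ)/def2-SVP in the gas phase. The second single point comes out at a barrier of 43.5 kcal/mol in electronic energy above the separated molecules at M06-2X/def2-TZVP//B3LYP-D3(BJ)/def2-SVP in the gas phase. The third yields a barrier of 44.2 kcal/mol in electronic energy above the separated molecules at ωB97M-V/def2-TZVP//B3LYP-D3(BJ)/def2-SVP in the gas phase.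

Now the gaps, taken in the same order. Going from B3LYP-D3(BJ)/def2-SVP to B3LYP/def2-SVP//B3LYP-D3(BJ)/def2-SVP, in electronic energy in the gas phase, raises the barrier, counted from the separated molecules, by 3.9 kcal/mol. For the second single point, going from B3LYP-D3(BJ)/def2-SVP to M06-2X/def2-TZVP//B3LYP-D3(BJ)/def2-SVP, in electronic energy in the gas phase, raises the barrier, counted from the separated molecules, by 5.9 kcal/mol. For the third, going from B3LYP-D3(BJ)/def2-SVP to ωB97M-V/def2-TZVP//B3LYP-D3(BJ)/def2-SVP, in electronic energy in the gas phase, raises the barrier, counted from the separated molecules, by 6.6 kcal/mol.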